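What does this aryl tetrazole do when it gives off nitrogen, and how high is the barrier?

Look at the drawing and at what sits on each reacting atom: `COCc1ccccc1-[n:1]1[n:7][n:8][c:2](C)[n:6]1>>COCc1ccccc1[N-:1][N+:6]#[C:2]C.[N:7]#[N:8]`. N1 carries the benzene ring, and the ring carbon next to that attachment bears a methoxymethyl group. C2 carries a methyl group. N6, N7 and N8 carry no substituent at all. The reactant holds a five-membered ring of four nitrogens and one carbon. Going round it you meet N1, N7, N8, C2, N6 and then N1 again. N1 stands between two nitrogens, and so does C2.

On the right-hand side N7 and N8 have left the ring as dinitrogen. What remains is an open chain: the aryl group on N1, then N6, then C2 with its methyl group. Two bonds must break to get there, C2-N8 and N1-N7. No bond forms between atoms that were apart in the reactant: each atom of the chain keeps the neighbours it had in the ring, N7 and N8 aside. C2-N6 is drawn as a triple bond in the chain, and N7-N8 as the triple bond of dinitrogen. The chain carries a formal negative charge on N1 and a formal positive charge on N6, and the reactant carries no formal charge. The aryl ring stays on N1, the methoxymethyl group stays on the aryl ring, and the methyl group stays on C2. One molecule goes in and two come out.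

To break C2-N8 and N1-N7 the path has to cross a saddle point. Each number in a solvent rests on single points at the gas-phase geometries, in electronic energy at B3LYP-D3(BJ)/def2-SVP, and is set against the gas phase; the barrier is counted from the minimum at the reactant end of the path; up to 0.5 kcal/mol counts as about the same. For this loss of dinitrogen the calculation finds a barrier of 37.1 kcal/mol in the gas phase. In acetonitrile the conductor-like model raises the barrier by 1.3 kcal/mol and SMD raises it by 2.0 kcal/mol. In toluene the conductor-like model raises the barrier by 0.8 kcal/mol and SMD raises it by 1.4 kcal/mol. Acetonitrile and toluene leave the barrier about where the other does, 0.5 kcal/mol apart, both in the conductor-like model. Charges are IAO charges. The labelled atoms are the ring atoms N1, N6, N7, N8 and C2 as drawn: C2-N8 and N1-N7 break, and C2-N6 and N7-N8 become the triple bonds of the products. Signs aside, the labelled atoms bear 0.49 e less charge at the transition state than at the reactant end of the path. In every 100 steps computed alike whose labelled atoms bear over 0.10 e less charge, signs aside, at the transition state, acetonitrile in the conductor-like model lowers the barrier in 31, raises it in 34 and leaves it about the same in 35: this step belongs to the 34 with the higher barrier; in SMD acetonitrile raises this step's barrier.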